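The structures as drawn already fix the chemistry. In `Br/[CH:2]=[CH:9]/[CH:6]=[CH2:8]` four carbons carry two conjugated double bonds; C2 at one end bears the bromine, while C8 at the other end is an unsubstituted methylene carbon. In `O=C1C=CC(=O)[CH:7]=[C:1]1F` the reacting double bond C1-C7 belongs to a six-membered ring with two carbonyl groups. C1 bears the fluorine and is joined to one carbonyl carbon; C7 bears a hydrogen and is joined to the other carbonyl carbon. A second ring double bond, without a halogen, takes no part.

The product `O=C1C=CC(=O)[C@H:7]2[C@H:2](Br)[CH:9]=[CH:6][CH2:8][C@@:1]12F` shows what has to happen. C8-C1 forms and C2-C7 forms, so a new six-membered carbocycle is fused to the old one. C8-C6 drops to a single bond, C9-C2 drops to a single bond, and C1-C7 drops to a single bond, while C6-C9 rises to a double bond. The unsubstituted end of the four-carbon unit is thus joined to the fluorinated carbon, and the brominated end to C7. At the saddle point the reacting atoms form a ring of six atoms, and the arrangement located is the exo one.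

Two questions remain open once the connectivity is settled. How high is the barrier of this step, and how much energy is set free? And how does each number depend on the level at which it is evaluated? The convention has to be fixed before any value is quoted: what follows is electronic energy at B3LYP-D3(BJ)/def2-SVP in the gas phase wherever nothing else is named, with each barrier counted from the separated molecules. All structures, the saddle point and the minima on both sides, were optimised at that level, and every other level enters as a single point on them.

For the geometry's own level the calculation finds a barrier in electronic energy above the separated molecules at B3LYP-D3(BJ)/def2-SVP in the gas phase that comes to 12.6 kcal/mol. The accompanying quantity is a reaction energy in electronic energy between the separate, relaxed molecules of the two sides at B3LYP-D3(BJ)/def2-SVP in the gas phase that comes to -42.7 kcal/mol.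

The survey of the remaining levels begins with the one that keeps basis set and functional and omits the correction term in its name. Here going from B3LYP-D3(BJ)/def2-SVP to B3LYP/def2-SVP//B3LYP-D3(BJ)/def2-SVP, in electronic energy in the gas phase, raises the barrier, counted from the separated molecules, by 12.4 kcal/mol. The corresponding energy change of the step is a reaction energy in electronic energy between the separate, relaxed molecules of the two sides at B3LYP/def2-SVP//B3LYP-D3(BJ)/def2-SVP in the gas phase that comes to -31.7 kcal/mol.

Next comes the change of basis set alone: going from B3LYP-D3(BJ)/def2-SVP to B3LYP-D3(BJ)/def2-TZVP//B3LYP-D3(BJ)/def2-SVP, in electronic energy in the gas phase, raises the barrier, counted from the separated molecules, by 3.9 kcal/mol. This is paired with a reaction energy in electronic energy between the separate, relaxed molecules of the two sides at B3LYP-D3(BJ)/def2-TZVP//B3LYP-D3(BJ)/def2-SVP in the gas phase that comes to -34.6 kcal/mol.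

Two further levels share that basis set. For the one, going from B3LYP-D3(BJ)/def2-SVP to ωB97X-D/def2-TZVP//B3LYP-D3(BJ)/def2-SVP, in electronic energy in the gas phase, raises the barrier, counted from the separated molecules, by 8.9 kcal/mol, beside a reaction energy in electronic energy between the separate, relaxed molecules of the two sides at ωB97X-D/def2-TZVP//B3LYP-D3(BJ)/def2-SVP in the gas phase that comes to -41.5 kcal/mol. For the other, going from B3LYP-D3(BJ)/def2-SVP to ωB97M-V/def2-TZVP//B3LYP-D3(BJ)/def2-SVP, in electronic energy in the gas phase, raises the barrier, counted from the separated molecules, by 6.5 kcal/mol, beside a reaction energy in electronic energy between the separate, relaxed molecules of the two sides at ωB97M-V/def2-TZVP//B3LYP-D3(BJ)/def2-SVP in the gas phase that comes to -44.8 kcal/mol.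

What this case documents is a set of five values for one saddle point: keeping the structures of the saddle point and of the minima on both sides as B3LYP-D3(BJ)/def2-SVP gave them, the barrier in electronic energy above the separated molecules in the gas phase is 12.6 kcal/mol at B3LYP-D3(BJ)/def2-SVP, 25.0 kcal/mol at B3LYP/def2-SVP, 16.5 kcal/mol at B3LYP-D3(BJ)/def2-TZVP, 19.1 kcal/mol at ωB97M-V/def2-TZVP and 21.4 kcal/mol at ωB97X-D/def2-TZVP.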